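At the reactant end of the path, every bond stands as drawn on the left of `C=[C:6]=[CH:9][C:1](=C)[C:7](C)(C)[CH3:4]>>C[C:7](C)=[CH2:4].C=[CH:6][CH:9]=[C:1]=C`. Start with C1. It holds a methylene end by a double bond, and it is also joined to C9 and to the quaternary carbon C7. C9 opens a cumulated chain: it is double-bonded to C6, and C6 is double-bonded to a terminal methylene. C7 carries two methyl groups and a third carbon, C4, and H4 is one of the hydrogens on C4.

Which bonds must change to reach the right-hand side? Two molecules stand there. One is `[CH2:4]=[C:7](C)C`, which holds C7 and C4. The other is `C=[C:1]=[CH:9][CH:6]=C`, which holds C6, C9 and C1, with the former H4 now on C6. Reading across, C6-H4 forms, while C4-H4 and C7-C1 break. C7-C4 rises to a double bond, C1-C9 rises to a double bond, and C9-C6 drops to a single bond. The reacting atoms H4, C4, C7, C1, C9 and C6 form a ring of six atoms at the transition state. One bond forms and two break, and these three are the bonds to watch.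

What do those three bonds look like on the climb? The things to look at are the two distances from H4, to C6 and to C4, and the distance from C7 to C1. For the energies in this account, barriers are counted from the minimum at the reactant end of the path; unless something else is named they are given in electronic energy, in the gas phase, at B3LYP-D3(BJ)/def2-SVP. For the bonds, bond orders are Wiberg bond orders in the IAO basis. On the way up, 27% into the stretch of the path in which the bonds change, the electronic energy at B3LYP-D3(BJ)/def2-SVP in the gas phase stands at 48.0 kcal/mol above the minimum at the reactant end of the path; C6-H4 is 1.61 Å long (bond order 0.15), C4-H4 is 1.13 Å long (0.79), C7-C1 is 1.89 Å long (0.78).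

How high is the top of the climb? The calculation finds a 64.7 kcal/mol barrier in electronic energy above the minimum at the reactant end of the path at B3LYP-D3(BJ)/def2-SVP in the gas phase. Beside it stands a 73.7 kcal/mol barrier in electronic energy above the minimum at the reactant end of the path at ωB97M-V/def2-TZVP//B3LYP-D3(BJ)/def2-SVP in the gas phase.

Where on the path does this saddle point lie? The transition state lies at 47% of the stretch of the path in which the bonds change, and judged by how far the bond changes have come, the transition state is late.

Do the forming bond and the two breaking bonds change together, or one after the other? Take the hydrogen's two bonds and then the carbon-carbon bond. C4-H4 reaches half of its change at 39% of the stretch of the path in which the bonds change; C6-H4 reaches half of its change at 40% of that stretch; C7-C1 reaches half of its change at 46% of that stretch. At the saddle point itself the comparison runs like this: C4-H4 and C6-H4 are about equally far along at the transition state, and C6-H4 is further along than C7-C1 at the transition state.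

How many stages does the path pass through? The path has a single stage.

What is there to see on the far side of the saddle point? The same three bonds are the ones to read, with H4 between C6 and C4 and with C7 and C1 as the other pair of atoms. In the computed path, 96% into the stretch of the path in which the bonds change, the electronic energy at B3LYP-D3(BJ)/def2-SVP in the gas phase stands at 44.1 kcal/mol above the minimum at the reactant end of the path; C6-H4 is 1.09 Å long (bond order 0.87), C4-H4 is 1.87 Å long (0.05), C7-C1 is 2.62 Å long (0.05). At 96% of that stretch the path is not yet at its end: the energy there lies 25.0 kcal/mol above the minimum at the product end of the path. The step as a whole carries a reaction energy in electronic energy between the minima at the two ends of the path at B3LYP-D3(BJ)/def2-SVP in the gas phase that comes to 19.1 kcal/mol.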